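The bonds to look at in `c1cccc(c1)-c1nc(-c2[c:3]c(c(c(c2)[N+](=O)[O-])O)OC[CH:6]=[CH2:5])ccn1>>Oc1c2OC[CH:6][CH2:5][c:3]2c(-c2nc(ncc2)-c2ccccc2)cc1[N+](=O)[O-]` are C5-C3, which forms, and C5-C6, which becomes a single bond; no bond breaks as drawn. As drawn, the step is a six-membered ring closure by an aryl radical onto an allyl group.

What surrounds the reacting atoms? C3 is a ring carbon with an open valence and no hydrogen. One ring neighbour carries the pyrimidine ring with its phenyl group, and the other carries the ether oxygen of the allyl group. The oxygen-bearing carbon has the hydroxyl-bearing carbon beside it, and the nitro group sits on the next ring carbon. C5 is the terminal methylene of the allyl group, and C6 is the carbon between it and the methylene on oxygen. In the product the open valence stands on C6.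

How far apart are C5 and C3 at the saddle? The computed structure has C5-C3 measuring 2.31 Å in the transition structure, against a C5-C3 distance of 1.51 Å at the path's product end.

And how far has the double bond between C5 and C6 stretched there? Here the computation gives C5-C6 at 1.32 Å at the reactant end of the path, then a C5-C6 distance of 1.35 Å in the transition structure and a C5-C6 distance of 1.49 Å at the product end.

Now the energies. For these, gas-phase electronic energy is meant, counted from the starting minimum. OrbMol v2 (a neural network potential) provided coordinates and energies.

How high is the climb to this transition state? The ring closure needs a 6.9 kcal/mol barrier. The barrier is that of a single starting conformer.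

Where does the step finish? The calculation finds a reaction energy that comes to -34.7 kcal/mol from the first minimum to the last. The potential imitates ωB97M-V in def2-TZVPD.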